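`c1cc(/[C:1](=[CH:7]\COC[CH:3]=[CH2:2])[CH:9]=[CH2:4])ccn1`

A pyridine ring sits on C1, bound through the ring carbon opposite its nitrogen, and an ether chain sits on C7, in the reaction `c1cc(/[C:1](=[CH:7]\COC[CH:3]=[CH2:2])[CH:9]=[CH2:4])ccn1>>c1cc([C:1]2=[CH:9][CH2:4][CH2:2][C@H:3]3COC[C@@H:7]32)ccn1`

The step drawn here, read from left to right, is an intramolecular Diels-Alder reaction.

Which atoms make up the diene? Four carbons in a row: C4, C9, C1 and C7. C9-C4 and C7-C1 are drawn as double bonds, and C1-C9 is drawn as the single bond between them. C4 is a terminal methylene end with two hydrogens. C9 bears one hydrogen. C1 bears no hydrogen and holds the pyridine ring. C7 bears one hydrogen and the ether chain.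

Which atoms make up the alkene? C3 and C2, at the other end of that same chain. C3 bears one hydrogen and the chain, and C2 is a terminal methylene end with two hydrogens.

What links the two units? Going from C7, the chain runs through a methylene group, the ether oxygen and a second methylene group to C3. Three atoms therefore stand between C7 and C3, and diene and alkene belong to one molecule.

Which bonds change? C7-C3 forms, joining the diene to the alkene at the chain's two ends. C4-C2 forms, joining the two terminal methylene ends. C3-C2 drops to a single bond, as do C9-C4 and C7-C1. C1-C9 rises to a double bond.

What is new in the product `[CH:9]1=[C:1](c2ccncc2)[C@H:7]2COC[C@@H:3]2[CH2:2][CH2:4]1`? A six-membered carbocycle of C1, C9, C4, C2, C3 and C7, whose one double bond is C1-C9. The chain now closes a five-membered ring with the ether oxygen, fused to the carbocycle along C3 and C7. C1 still holds the pyridine ring, C9 keeps one hydrogen, C4 and C2 are methylene groups in the ring, and C3 and C7 each bear one hydrogen and are stereocentres.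

Counted from the reactant at its lowest located minimum; in this class one molecule passes through the saddle point; all at B3LYP-D3(BJ)/def2-SVP, geometries and harmonic frequencies too, as an ideal gas at 298.15 K and 1 atm.

A Gibbs free energy of activation adds to the electronic barrier the changes in zero-point energy, thermal enthalpy and, times minus the temperature, entropy.

This reaction's barrier: 21.1 kcal/mol in electronic energy, 24.2 kcal/mol in free energy; the correction is +3.1 kcal/mol.

By itself the entropy term is +3.8 kcal/mol: on one molecule's way to the saddle point, translation and nearly all rotation stay as they were.

338 reactions counted for the class: a median correction of +4.1 kcal/mol, four in five between +2.8 kcal/mol and +5.1 kcal/mol; here it lies inside that range.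

Among these reactions a correction of +4.1 kcal/mol brought the electronic barrier to the one in free energy, within a margin of 1.3 kcal/mol, in at least four cases in five.

For this reaction the sum is 25.2 kcal/mol, the computed barrier 24.2 kcal/mol: a gap of 1.0 kcal/mol, inside the margin.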